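`COC(=O)[C:9]([C:7](C)=[CH2:5])=[CH2:2].FC[CH:6]=[O:4]`

What does a methoxy group in place of the methoxycarbonyl group on C9 do to the barrier of the step `COC(=O)[C:9]([C:7](C)=[CH2:5])=[CH2:2].FC[CH:6]=[O:4]>>COC(=O)[C:9]1=[C:7](C)[CH2:5][O:4][C@H:6](CF)[CH2:2]1`?

As drawn, the diene `[CH2:5]=[C:7](C)[C:9](=[CH2:2])C(=O)OC` has the methoxycarbonyl group on C9 and a methyl group on C7. C9 is bonded to the methylene end C2, and C7 to the methylene end C5. The methoxy member, `[CH2:5]=[C:7](C)[C:9](=[CH2:2])OC`, has a methoxy group on C9 and differs in nothing else. The aldehyde `[O:4]=[CH:6]CF` offers its carbonyl, C6 and O4, with a fluoromethyl group on C6. Two bonds form, C2-C6 and C5-O4, a six-membered ring closes, and C9-C7 rises to a double bond, while C2-C9, C5-C7 and C6-O4 drop to single bonds. The varied group sits on an atom that forms no new bond, right next to C2, which does.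

The forecaster reasoned that the fluoromethyl group would make C6 strongly electrophilic. It reasoned that the methoxy oxygen would donate its lone pair into the diene and enrich C2. The forecaster expected the methoxycarbonyl group to deplete C2 and to weaken the diene as a nucleophile. It argued that positive character at C9 would be stabilised by the methoxy oxygen and destabilised by the ester carbonyl. The forecaster expected a clear gap between the two barriers, with the methoxy member below the other.

Unless something else is named, an energy here is an electronic energy at ωB97M-V/def2-TZVP on geometries from B3LYP-D3(BJ)/def2-SVP in the gas phase and a barrier is counted from the separated molecules. The members are compared by their exo transition states, and the endo ones are left out. On the order of the two barriers, the blind forecast that the methoxy member would have the lower barrier holds: the barrier in electronic energy above the separated molecules at ωB97M-V/def2-TZVP//B3LYP-D3(BJ)/def2-SVP in the gas phase for the methoxy member, 20.4 kcal/mol, is lower than that for the methoxycarbonyl member, 23.0 kcal/mol. The blind forecast of 5.0 kcal/mol for the gap by which the methoxy member would lie below the other, both barriers taken in electronic energy above the separated molecules at ωB97M-V/def2-TZVP//B3LYP-D3(BJ)/def2-SVP in the gas phase, came out 2.4 kcal/mol too large. In the calculation, the barrier in electronic energy above the separated molecules at ωB97M-V/def2-TZVP//B3LYP-D3(BJ)/def2-SVP in the gas phase of the methoxycarbonyl member lies 2.6 kcal/mol above that of the methoxy member. The barrier in electronic energy above the separated molecules at B3LYP-D3(BJ)/def2-SVP in the gas phase for the methoxycarbonyl member, 16.1 kcal/mol, is higher than that for the methoxy member, 13.8 kcal/mol.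

Now the two transition states, where the bond orders are of Wiberg's kind, in the IAO basis and the charges are IAO charges, at B3LYP-D3(BJ)/def2-SVP. The group on C9 stands next to C2. The bond to ask about next is C2-C6. At the transition state of the methoxy member, C2-C6 is further along than C5-O4. How evenly do the two forming bonds change? The synchronicity at the transition state of the methoxycarbonyl member, 0.83, is larger than that at the transition state of the methoxy member, 0.57. On overall progress, the two members are about the same in the mean share of their change in bond order that the two forming bonds have made and the charge on C6, all at the transition state.

The charges on the two diene ends come next. At the end beside the varied group, the charge on C2 at the transition state of the methoxycarbonyl member, -0.27 e, is more positive than that at the transition state of the methoxy member, -0.34 e. At the other methylene end, the charge on C5 at the transition state of the methoxycarbonyl member, -0.14 e, is more positive than that at the transition state of the methoxy member, -0.17 e.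

Both steps end in a six-membered ring, `COC(=O)C1=C(C)CO[C@H](CF)C1` for the methoxycarbonyl member and `COC1=C(C)CO[C@H](CF)C1` for the methoxy member. For the way from the reactants to these products, the reaction energy in electronic energy between the separate, relaxed molecules of the two sides at ωB97M-V/def2-TZVP//B3LYP-D3(BJ)/def2-SVP in the gas phase for the methoxy member, -26.9 kcal/mol, is higher than that for the methoxycarbonyl member, -35.0 kcal/mol.

O4 is the atom of the aldehyde that the new bond C5-O4 reaches. The charge on O4 at the transition state of the methoxycarbonyl member, -0.44 e, is more positive than that at the transition state of the methoxy member, -0.53 e. And the charge on O4 at the transition state, does it go along with the barrier?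

In this pair the lower barrier in electronic energy above the separated molecules at ωB97M-V/def2-TZVP//B3LYP-D3(BJ)/def2-SVP in the gas phase goes with the more negative charge on O4 at the transition state.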